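`COC(=O)[C:4]#[N+:8][O-:1].CC(=O)N=[C:5]=[O:2]`

Look at what sits on the reacting atoms. C4 carries a methyl ester group directly and is triply bonded to N8, which holds the positive formal charge; N8 also holds O1, which bears the negative formal charge. In the other partner, C5 stands between O2 and a nitrogen that carries an acetyl group. The reaction as drawn is `COC(=O)[C:4]#[N+:8][O-:1].CC(=O)N=[C:5]=[O:2]>>COC(=O)[c:4]1[n:8][o:1]/[c:5](=N\C(C)=O)[o:2]1`.

Two bonds form, C4-O2 and O1-C5, and the product has a five-membered ring of C4, N8, O1, C5 and O2. O2-C5, a double bond in the starting material, drops to a single bond, and C4-N8 drops from a triple bond to a double bond. The ester group stays on C4, and the nitrogen on C5 keeps its acetyl group outside the ring. As drawn, from left to right, this step is a 1,3-dipolar cycloaddition of a nitrile oxide to an isocyanate. This way round at the carbon-oxygen double bond is one of several ways in which these two partners could add: at either double bond of the isocyanate group, and either way round at each; calculation alone does not settle which way such partners take in an experiment.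

The saddle point and the minima on both sides were optimised at B3LYP-D3(BJ)/def2-SVP in the gas phase, and every other level here is a single point on those structures. How high is the barrier to joining these partners, and how far does that number differ from level to level? Unless the sentence names something else, read every energy as electronic energy at B3LYP-D3(BJ)/def2-SVP in the gas phase and every barrier as measured from the separated molecules.

The starting figure is a 27.7 kcal/mol barrier above the separated molecules, in electronic energy at B3LYP-D3(BJ)/def2-SVP in the gas phase. The next single point comes to a 28.8 kcal/mol barrier above the separated molecules, in electronic energy at B3LYP/6-31G(d)//B3LYP-D3(BJ)/def2-SVP in the gas phase. After that stands a 29.4 kcal/mol barrier above the separated molecules, in electronic energy at PBE0-D3(BJ)/def2-TZVP//B3LYP-D3(BJ)/def2-SVP in the gas phase. A further single point yields a 32.8 kcal/mol barrier above the separated molecules, in electronic energy at ωB97X-D/6-311+G(d,p)//B3LYP-D3(BJ)/def2-SVP in the gas phase. The final one yields a 33.4 kcal/mol barrier above the separated molecules, in electronic energy at ωB97X-D/def2-TZVP//B3LYP-D3(BJ)/def2-SVP in the gas phase.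

And what separates the product from the starting pair? The step as drawn comes with a -16.9 kcal/mol reaction energy between the separate, relaxed molecules of the two sides, in electronic energy at B3LYP-D3(BJ)/def2-SVP in the gas phase. The next single point has a -18.3 kcal/mol reaction energy between the separate, relaxed molecules of the two sides, in electronic energy at B3LYP/6-31G(d)//B3LYP-D3(BJ)/def2-SVP in the gas phase. After that stands a -22.7 kcal/mol reaction energy between the separate, relaxed molecules of the two sides, in electronic energy at PBE0-D3(BJ)/def2-TZVP//B3LYP-D3(BJ)/def2-SVP in the gas phase. A further single point yields a -19.1 kcal/mol reaction energy between the separate, relaxed molecules of the two sides, in electronic energy at ωB97X-D/6-311+G(d,p)//B3LYP-D3(BJ)/def2-SVP in the gas phase. The final one yields a -20.5 kcal/mol reaction energy between the separate, relaxed molecules of the two sides, in electronic energy at ωB97X-D/def2-TZVP//B3LYP-D3(BJ)/def2-SVP in the gas phase.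

Now the barriers again, each held against the level where the structures were optimised. In electronic energy in the gas phase, the change from B3LYP-D3(BJ)/def2-SVP to B3LYP/6-31G(d)//B3LYP-D3(BJ)/def2-SVP raises the barrier, counted from the separated molecules, by 1.1 kcal/mol. Next, in electronic energy in the gas phase, the change from B3LYP-D3(BJ)/def2-SVP to PBE0-D3(BJ)/def2-TZVP//B3LYP-D3(BJ)/def2-SVP raises the barrier, counted from the separated molecules, by 1.7 kcal/mol. For the third single point, in electronic energy in the gas phase, the change from B3LYP-D3(BJ)/def2-SVP to ωB97X-D/6-311+G(d,p)//B3LYP-D3(BJ)/def2-SVP raises the barrier, counted from the separated molecules, by 5.1 kcal/mol. And for the fourth, in electronic energy in the gas phase, the change from B3LYP-D3(BJ)/def2-SVP to ωB97X-D/def2-TZVP//B3LYP-D3(BJ)/def2-SVP raises the barrier, counted from the separated molecules, by 5.7 kcal/mol.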